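`C/[C:7](O)=[C:2](/C)[NH:4][CH:8]=O`

The drawing puts a hydroxyl group and a methyl group on C7, and a methyl group and a nitrogen on C2, with a carbon-carbon double bond between C7 and C2: `C/[C:7](O)=[C:2](/C)[NH:4][CH:8]=O>>[H]/[N:4]=[C:2](/C)[C:7](C)(O)[CH:8]=O`. This step is classed by the bonds that change in it: a carbon-carbon bond forms, a carbon-nitrogen bond breaks, a carbon-nitrogen single bond becomes a double bond and a carbon-carbon double bond becomes a single bond; the other members are steps that start from one molecule, taken from two public data sets and computed anew, that share this pattern. The sorting looks at the changing bonds and at which of them share an atom, at nothing beyond in the molecule; the members hold up to 10 non-hydrogen atoms. The nitrogen, N4, bears one hydrogen and a formyl group, whose carbon is C8, with a hydrogen of its own and a double bond to oxygen. The reactant is an open-chain formamide whose nitrogen stands on the double bond of an enol. C8 is the carbon that changes partners: C7-C8 forms and N4-C8 breaks in the same step. N4-C2 rises to a double bond, and C7-C2 drops to a single bond. At the saddle point the reacting atoms C7, C2, N4 and C8 form a ring of four atoms. The product is an open-chain imine with an aldehyde group: N4 bears its hydrogen and a double bond to C2, and C8 is the aldehyde carbon. C7 now carries the formyl group, with hydroxyl, methyl and C2 as its other three partners, and has no hydrogen. One level throughout, B3LYP-D3(BJ)/def2-SVP, gas phase, geometries and harmonic frequencies included; in this class one molecule passes through the saddle point; each barrier is taken from the minimum at the reactant end of the path. Vibrations keep half a quantum each even at absolute zero: the zero-point energy; its change on the way to the saddle point goes into the barrier. This step's barrier: 69.5 kcal/mol in electronic energy, 67.1 kcal/mol with zero-point energy; the correction is -2.4 kcal/mol. In the 194 steps counted for this class the median correction is -2.3 kcal/mol, four in five from -3.1 kcal/mol to -1.6 kcal/mol; this step's correction lies inside that range. A margin of 0.8 kcal/mol around the electronic barrier less 2.3 kcal/mol took in at least four in five of these steps: keep it for a further step. For this step the median correction gives 67.2 kcal/mol, the computed barrier 67.1 kcal/mol: a gap of 0.1 kcal/mol, inside the margin.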